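Student: In `c1c(Cl)ccc(c1Cl)/C=C1\SC(=S)N(C1=O)[C@@H]([C@:10](OCC(F)(F)F)([NH2+:7]CCC)[O-:11])C(C)C.[c:2]1(=[O:3])cccc[nH:9]1>>C(=C1/SC(N(C1=O)[C@H](C(C)C)[C@@:10]([OH:11])([NH:7]CCC)OCC(F)(F)F)=S)/c1ccc(cc1Cl)Cl.c1cc[c:2]([n:9]c1)[OH:3]`, how high is the barrier, and what lengths do N7-H7 and N9-H9 have at the transition state?

Tutor: The forecaster thought at once of a double relay in one concerted step, with the pyridone working as a shuttle. In kind, the step is a proton relay via 2-pyridone that turns a zwitterionic tetrahedral adduct into the neutral one. Let us read the drawing patiently. O11 bears a negative formal charge and N7 a positive one, and both are bonded to C10, which also carries the trifluoroethoxy group. In the pyridone, N9 carries H9 and C2 carries O3. As drawn, O11-H9 and H7-O3 form, while N7-H7 and N9-H9 break. The products are `c1cc(cc(c1/C=C1/C(N([C@@H]([C@](O)(OCC(F)(F)F)NCCC)C(C)C)C(S1)=S)=O)Cl)Cl` and `Oc1ncccc1`.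

Now the reasoning toward the barrier. The forecaster reasoned that the charge-separated adduct should be very high in energy in the gas phase. It assumed that the trifluoroethoxy group would temper O11 only slightly. It argued that O11 should remain a very strong base, and that N7 should remain a strong acid right beside it. The forecaster reasoned that neutralising those charges should release a great deal of energy. It expected almost no electronic barrier, and it expected only a ridge from reorganising the weak contacts between the partners. The forecaster assumed that zero-point loss in the two stretching modes would lower the effective barrier.

Next, the reasoning toward the lengths. The forecaster judged that the alkoxide should be the strongest driving force. It expected H9 to move well along from N9 toward O11, and it expected the pyridone to begin taking on pyridonate character. The negative charge developing on O3 should then pull H7 from N7. So the forecaster expected N9-H9 to be clearly stretched at the saddle point, and it expected N7-H7 to be only modestly stretched. It then guessed one figure for the barrier and one length for each of these two bonds.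

Here is what the calculation says. The source of the structures and energies is OrbMol v2 (a neural network potential). Barriers start from the path's first minimum, in gas-phase free energy (Grimme's treatment of low modes, 1 atm and 298 K); in that minimum the molecules lie together as a single complex.

The step has a 1.4 kcal/mol barrier. The blind forecast of 2.0 kcal/mol for the barrier turned out 0.6 kcal/mol too high. Next comes a -2.1 kcal/mol reaction energy from one end of the path to the other, where the products stay together as one complex. At this level, and measured from complex to complex, the step releases less energy than the forecaster expected. A single conformer and arrangement of the partners was followed, and a lower one is not ruled out.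

Take the two new bonds. The saddle point has O11-H9 at 1.17 Å at the saddle and an H7-O3 distance of 1.30 Å at the transition state. The product has O11-H9 of length 1.00 Å at the path's product end and an H7-O3 distance of 1.00 Å at the path's product end. The bond orders are Wiberg's, taken from GFN2-xTB. At the transition state the new bonds carry an O11-H9 bond order of 0.47 in the transition structure and an H7-O3 bond order of 0.35. Beside them stand a C10-O11 bond order of 1.14 and an O3-C2 bond order of 1.34.

Now the two bonds that break, which answer your second question. The reactant has N7-H7 measuring 1.05 Å in the path's first minimum and an N9-H9 distance of 1.04 Å at the start of the path. The saddle point has an N7-H7 bond order of 0.52 at the saddle point and an N7-H7 distance of 1.20 Å at the saddle. The guess of 1.12 Å for N7-H7 lay 0.08 Å too short. For the other breaking bond, the saddle point has an N9-H9 bond order of 0.40 and an N9-H9 distance of 1.30 Å at the saddle. The guess of 1.25 Å for N9-H9 proved 0.05 Å too short. The potential was fitted to ωB97M-V in def2-TZVPD. The energy of the saddle point was lowered by three tenths of a kcal/mol, a correction fitted to DFT on steps of this kind.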